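`[N-:1]=[N+:7]=[O:8].CC(C)(C)OC(=O)[C:6](C)=[CH2:5]`

The ring in which the bonds change takes in five atoms, N1, N7 and O8 from one molecule and C5 and C6 from the other, and it stands in the reaction as drawn: `[N-:1]=[N+:7]=[O:8].CC(C)(C)OC(=O)[C:6](C)=[CH2:5]>>CC(C)(C)OC(=O)[C@:6]1(C)[O:8][N:7]=[N:1][CH2:5]1`. The step drawn here, read from left to right, is a 1,3-dipolar cycloaddition of nitrous oxide to an alkene. On the left stand two separate molecules. Nitrous oxide, `[N-:1]=[N+:7]=[O:8]`, is a chain of three atoms, drawn with a double bond on each side of N7, a formal negative charge on N1 and a formal positive charge on N7. The alkene, `CC(C)(C)OC(=O)[C:6](C)=[CH2:5]`, has its carbon-carbon double bond between C5 and C6. C5 is a bare methylene end with two hydrogens, and C6 carries a methyl group and a tert-butyl ester group. On the right stands one neutral molecule, `CC(C)(C)OC(=O)[C@:6]1(C)[O:8][N:7]=[N:1][CH2:5]1`, built around a five-membered ring. Two bonds form: O8-C6 joins the oxygen end of the chain to the substituted alkene carbon, and N1-C5 joins the nitrogen end to the methylene carbon. O8-N7 drops to a single bond, and C6-C5 drops to a single bond as well. The formal charges on N1 and N7 are gone on the product side. C6 is now a ring carbon with four different substituents, drawn as one enantiomer, and C5 is a ring methylene. In this class two molecules become one; energies, geometries and harmonic frequencies alike come from B3LYP-D3(BJ)/def2-SVP, gas phase; both reaction energies are differences between the separate, relaxed molecules of the two sides, product side less reactant side; free energies are for ideal gases at 298.15 K, each species at 1 atm. A correction of +13.7 kcal/mol leads from this step's reaction energy of -5.6 kcal/mol in electronic energy to 8.1 kcal/mol in free energy. The entropy term alone comes to +12.0 kcal/mol: the product is one molecule where two moved and turned freely, and that motion is now vibration; the remaining +1.7 kcal/mol of the correction comes from zero-point energy and thermal enthalpy. Over all 22,021 computed steps in which two molecules become one, whatever their class, none larger than 28 non-hydrogen atoms, the median of the corrections is +18.1 kcal/mol and four in five fall between +16.1 kcal/mol and +19.7 kcal/mol; for a similar step of a class not counted here: add 18.1 kcal/mol to its electronic reaction energy; margin 2.0 kcal/mol. That count is mostly of cycloadditions, though, and a whole class of any kind can lie outside its margin, often at about 15 kcal/mol. The 152 steps counted for this class have their median correction at +14.3 kcal/mol, and four in five of the corrections lie between +13.6 kcal/mol and +15.3 kcal/mol; this step lies inside that range. With the class known, add 14.3 kcal/mol to a further step's electronic reaction energy to get the one in free energy, with a margin of 1.0 kcal/mol, that range's farthest reach from its median; both margins are on the correction between the two kinds of energy, neither on the level's own error. For this step the count of molecules alone leads to 12.5 kcal/mol, the calculation to 8.1 kcal/mol: a gap of 4.4 kcal/mol, outside the count's margin of 2.0 kcal/mol. With the class's median instead, -5.6 kcal/mol plus 14.3 kcal/mol makes 8.7 kcal/mol, 0.6 kcal/mol away from the computed 8.1 kcal/mol, inside the class's margin of 1.0 kcal/mol; of the two the class's rule lands nearer.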